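`C[N+:7](C)([O-:2])[CH2:5]/[CH:9]=[CH:6]/c1ccc(Br)cc1`

One bond has to be made, C6-O2, and one has to be broken, C5-N7, in the reaction `C[N+:7](C)([O-:2])[CH2:5]/[CH:9]=[CH:6]/c1ccc(Br)cc1>>C[N:7](C)[O:2][C@H:6](c1ccc(Br)cc1)[CH:9]=[CH2:5]`. The step drawn here, read from left to right, is a [2,3]-Meisenheimer rearrangement of an allylic amine oxide. In the reactant, N7 bears a formal positive charge and four substituents: two methyl groups, the oxygen O2 with its formal negative charge, and the methylene carbon C5. C5 is attached to C9, and C9 is joined by a trans double bond to C6, which carries one hydrogen and a para-bromophenyl group. Along the step, C6-C9 drops to a single bond and C9-C5 rises to a double bond. The product carries no formal charges: N7 bears the two methyl groups and O2, and O2 links N7 to C6. C6 has four different substituents in the product, namely hydrogen, the para-bromophenyl group, O2 and C9, and it is drawn with one defined configuration. C5 ends up as the terminal methylene of a vinyl group on C6. Barriers are told in electronic energy, at B3LYP-D3(BJ)/def2-SVP; a solvent model enters by single points alone, on the geometries optimised in the gas phase; barriers are heights above the reactant at its lowest located minimum. From the gas phase to a conductor-like polarizable continuum model of acetonitrile this step's barrier goes from 10.3 kcal/mol to 15.8 kcal/mol; that makes a shift of +5.5 kcal/mol. Looking at all 45 counted steps of this class, the shift of the barrier has +4.3 kcal/mol as its median and +2.0 kcal/mol to +5.6 kcal/mol as the span of eight in ten; this step belongs to those counted and lies within that span. As for a further step of this class, the barrier in the gas phase plus 4.3 kcal/mol serves as the estimate of the one in the conductor-like model of acetonitrile, in most cases within 2.3 kcal/mol (so far does the span reach from its median); what the margin covers is the shift's spread among the counted steps, not a model's error; with 2.3 kcal/mol of margin on 4.3 kcal/mol, eight cases of ten share the sign of the shift, while its size runs from +2.0 kcal/mol to +5.6 kcal/mol. This step's barrier by the rule is 10.3 kcal/mol plus 4.3 kcal/mol, which is 14.6 kcal/mol, beside 15.8 kcal/mol computed in the conductor-like model of acetonitrile, and that leaves 1.2 kcal/mol, inside the margin; the barrier in the gas phase, left as it is, lies 5.5 kcal/mol from the value computed in the conductor-like model of acetonitrile.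

How often such an estimate holds was counted on some computed cases of the class; for further cases it may hold less often.

This step's gas-phase barrier is better taken from ωB97M-V/def2-TZVP, which on the same geometries gives 22.1 kcal/mol.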